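How high is the barrier when these two molecules react, and where on the path does the transition state stand?

Let us begin with the groups on the reacting atoms, as the drawing gives them: `COc1ccc([C:9]#[N+:6][O-:4])cc1.O=C[C:7](Cl)=[CH2:3]>>COc1ccc([C:9]2=[N:6][O:4][CH2:3][C@:7]2(Cl)C=O)cc1`. On the left, C9 carries a benzene ring, and that ring has a methoxy group at the position opposite C9. C9 is triple-bonded to N6. N6 bears a formal positive charge and is bonded to O4, which bears a formal negative charge. In the other molecule, C7 bears a chlorine atom and an aldehyde group, and it is double-bonded to C3, a methylene end.

The step drawn here, read from left to right, is a 1,3-dipolar cycloaddition of a nitrile oxide to an alkene.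

Now compare the two sides of the drawing. Two bonds form: C9-C7 and O4-C3. The drawn product contains a ring of five atoms. The chain C9, N6, O4 supplies three of its members, and C7 and C3 supply the other two. C7-C3 drops to a single bond. C9-N6 is drawn double on the right and triple on the left. N6 and O4 stay joined, and on the right side they carry no formal charge. C7 keeps its chlorine and its aldehyde group, and it now has four neighbours other than hydrogen: the chlorine, the aldehyde carbon, C3 and C9. The benzene ring and the aldehyde group both stay outside the new ring.

The drawing tells us which bonds are in play, and the numbers remain open. For those we follow the path from the reactant end to the product end. Two conventions apply from here on: unless the sentence names something else, read every energy as electronic energy at B3LYP-D3(BJ)/def2-SVP in the gas phase and every barrier as measured from the complex of the two partners; charges are IAO charges and bond orders are Wiberg bond orders in the IAO basis.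

The path runs in one stage. Where on that path does the transition state lie? 42% of the stretch of the path in which the bonds change lies before the transition state. Keep your eye on C9, C7, O4 and C3: once 42% of the stretch of the path in which the bonds change lies behind, the electronic energy at B3LYP-D3(BJ)/def2-SVP in the gas phase has come to 14.9 kcal/mol above the complex of the two partners; C9-C7 measures 2.27 Å (bond order 0.25), O4-C3 measures 2.02 Å (0.37).

How far have the two forming bonds come at that point? At the transition state the two forming bonds stand, on average, at 32% of their change in bond order; under 40% counts as early and over 60% as late, so it is early; the per cent of the stretch measures something else, the place on the way.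

And the barrier itself, how high is it? The step has a barrier that comes to 14.9 kcal/mol above the complex of the two partners, in electronic energy at B3LYP-D3(BJ)/def2-SVP in the gas phase. Beside it stands a barrier that comes to 16.2 kcal/mol above the complex of the two partners, in electronic energy at ωB97M-V/def2-TZVP//B3LYP-D3(BJ)/def2-SVP in the gas phase.

Now turn again to C9, C7, O4 and C3: once 100% of the stretch of the path in which the bonds change lies behind, the electronic energy at B3LYP-D3(BJ)/def2-SVP in the gas phase has come to 22.3 kcal/mol below the complex of the two partners; C9-C7 measures 1.61 Å (bond order 0.90), O4-C3 measures 1.48 Å (0.91).

From the point at 100% of that stretch the energy has 8.5 kcal/mol yet to fall to the minimum at the product end of the path. The whole step carries a -30.8 kcal/mol reaction energy between the minima at the two ends of the path, in electronic energy at B3LYP-D3(BJ)/def2-SVP in the gas phase. B3LYP-D3(BJ)/def2-SVP puts this step's reaction energy too high: on the same geometries ωB97M-V/def2-TZVP gives -38.3 kcal/mol.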